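I start with the drawing: `FC(F)[CH2:6][OH:5].N#Cc1ccc(C[CH:2]=[O:3])cc1>>FC(F)[CH:6]=[O:5].N#Cc1ccc(C[CH2:2][OH:3])cc1`. C6 carries O5 and H6. The carbon next to C6 carries two fluorines. C2 is double-bonded to O3. Next to C2 sits a methylene group, and that leads to a benzene ring with a cyano group on it.

As drawn, from left to right, this step is an uncatalysed transfer of two hydrogens from an alcohol to a carbonyl group.

I go through the bonds. H6-C6 breaks and O5-H5 breaks. H6-C2 forms and H5-O3 forms. C6-O5 rises to a double bond. C2-O3 drops to a single bond.

Now the expectations from the structures alone. The forecaster reasoned that H6 would move as a hydride equivalent and that H5 would move as a proton. It pictured both moving at once in one cyclic arrangement. The forecaster reasoned that two strong bonds would have to stretch with no metal to bind both oxygens. It also reasoned that the fluorines would make H6 less willing to leave, which should push the barrier up. For the energy of the exchange, the forecaster argued that fluorine would destabilise the new carbonyl at C6. The reduction at C2 should be a normal aldehyde reduction. A normal carbonyl would then be traded for a fluorine-destabilised one, and the reaction should run uphill.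

How high is the climb? I fix the convention: unless something else is named, barriers are counted from the separated molecules and given in electronic energy, in the gas phase, at ωB97M-V/def2-TZVP//B3LYP-D3(BJ)/def2-SVP. The calculation arrives at a 31.6 kcal/mol barrier in electronic energy above the separated molecules at ωB97M-V/def2-TZVP//B3LYP-D3(BJ)/def2-SVP in the gas phase. On the height of the climb, the blind forecast of 44.0 kcal/mol for the barrier in electronic energy above the separated molecules at ωB97M-V/def2-TZVP//B3LYP-D3(BJ)/def2-SVP in the gas phase lies 12.4 kcal/mol over the calculated value.

Next I ask where the count begins. The two partners can also sit together as a complex. From that zero I get a 38.6 kcal/mol barrier in electronic energy above the complex of the two partners at ωB97M-V/def2-TZVP//B3LYP-D3(BJ)/def2-SVP in the gas phase. Now I want the distance between the two zeros. Counted from the complex of the two partners the barrier in electronic energy at B3LYP-D3(BJ)/def2-SVP in the gas phase is 10.2 kcal/mol higher than counted from the separated molecules. One caution: in a basis of this size each partner borrows the other's basis functions once the two are close, which lowers the complex and the transition state by a few kcal/mol against the separated molecules (basis-set superposition).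

I move on to the method. I keep every structure fixed and change only the energy evaluation. Keeping the structures of the saddle point and of the minima on both sides as B3LYP-D3(BJ)/def2-SVP gave them, the barrier in electronic energy above the separated molecules in the gas phase is 22.1 kcal/mol at B3LYP-D3(BJ)/def2-SVP, 25.3 kcal/mol at B3LYP-D3(BJ)/6-31G(d), 31.2 kcal/mol at M06-2X/6-311+G(d,p), 30.3 kcal/mol at ωB97X-D/def2-TZVP and 31.6 kcal/mol at ωB97M-V/def2-TZVP. I take the shifts one at a time. Set against B3LYP-D3(BJ)/def2-SVP, B3LYP-D3(BJ)/6-31G(d)//B3LYP-D3(BJ)/def2-SVP raises the barrier, counted from the separated molecules, by 3.2 kcal/mol; both barriers are in electronic energy in the gas phase. Moving to the next functional, set against B3LYP-D3(BJ)/def2-SVP, M06-2X/6-311+G(d,p)//B3LYP-D3(BJ)/def2-SVP raises the barrier, counted from the separated molecules, by 9.1 kcal/mol; both barriers are in electronic energy in the gas phase. I note the last shift too: set against B3LYP-D3(BJ)/def2-SVP, ωB97X-D/def2-TZVP//B3LYP-D3(BJ)/def2-SVP raises the barrier, counted from the separated molecules, by 8.2 kcal/mol; both barriers are in electronic energy in the gas phase.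

Last, I look at where the step leads. The path ends with a reaction energy of 5.4 kcal/mol in electronic energy between the minima at the two ends of the path at ωB97M-V/def2-TZVP//B3LYP-D3(BJ)/def2-SVP in the gas phase. I also note a reaction energy of 4.1 kcal/mol in electronic energy between the minima at the two ends of the path at B3LYP-D3(BJ)/def2-SVP in the gas phase. The free molecules show a reaction energy of 6.2 kcal/mol in electronic energy between the separate, relaxed molecules of the two sides at ωB97M-V/def2-TZVP//B3LYP-D3(BJ)/def2-SVP in the gas phase. The blind forecast of 6.0 kcal/mol for the reaction energy in electronic energy between the separate, relaxed molecules of the two sides at ωB97M-V/def2-TZVP//B3LYP-D3(BJ)/def2-SVP in the gas phase lies 0.2 kcal/mol under the calculated value and counts as a hit.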